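Look first at what sits on the reacting atoms. In `C[N-:2][N+:9]#[C:4]C(F)(F)F` the terminal nitrogen N2 carries a methyl group and a formal negative charge, the central N9 is formally positive, and C4 bears the trifluoromethyl group. In `C1CC1[CH:7]=[CH2:5]` C5 is a plain methylene end, and C7 carries the cyclopropyl ring. Which bonds must appear? C4-C5 forms and N2-C7 forms, giving `CN1N=C(C(F)(F)F)C[C@H]1C1CC1`. The reacting atoms form a ring of five atoms at the transition state.

Before any number, what would you expect? The forecaster reasoned that the trifluoromethyl group should make the dipole carbon the electrophilic end. It thought that an electron-poor, high-energy dipole should pair well with a mildly electron-rich alkene, so the barrier should be low. It expected the bending of the linear dipole to keep that barrier from vanishing. For the reaction energy the forecaster reasoned that pi bonds would be traded for sigma bonds, that an unstable dipole would be consumed, and that the release of energy should be strong.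

Now you need a convention: what follows is electronic energy at ωB97M-V/def2-TZVP on geometries from B3LYP-D3(BJ)/def2-SVP in the gas phase wherever nothing else is named, with each barrier counted from the separated molecules. For this saddle point the calculation finds a 6.5 kcal/mol barrier in electronic energy above the separated molecules at ωB97M-V/def2-TZVP//B3LYP-D3(BJ)/def2-SVP in the gas phase. On the height of the climb, the blind forecast of 9.0 kcal/mol for the barrier in electronic energy above the separated molecules at ωB97M-V/def2-TZVP//B3LYP-D3(BJ)/def2-SVP in the gas phase was 2.5 kcal/mol too high. The other side of the step comes out as a reaction energy of -75.6 kcal/mol in electronic energy between the separate, relaxed molecules of the two sides at ωB97M-V/def2-TZVP//B3LYP-D3(BJ)/def2-SVP in the gas phase. The blind forecast of -55.0 kcal/mol for the reaction energy in electronic energy between the separate, relaxed molecules of the two sides at ωB97M-V/def2-TZVP//B3LYP-D3(BJ)/def2-SVP in the gas phase was 20.6 kcal/mol too high.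

Is that the only barrier you can quote? Walk through the kinds of energy. With vibrations at rest included you get a 7.3 kcal/mol barrier in electronic energy with zero-point energy above the separated molecules at ωB97M-V/def2-TZVP//B3LYP-D3(BJ)/def2-SVP in the gas phase. Next comes a 6.9 kcal/mol barrier in enthalpy above the separated molecules at ωB97M-V/def2-TZVP//B3LYP-D3(BJ)/def2-SVP in the gas phase. The free energy of activation is the free energy of the saddle point minus that of the starting molecules, at a chosen temperature and standard state. Here it is a 20.4 kcal/mol barrier in free energy (harmonic, 1 atm) above the separated molecules at ωB97M-V/def2-TZVP//B3LYP-D3(BJ)/def2-SVP in the gas phase. As a shift, going from electronic energy to free energy (harmonic, 1 atm) at B3LYP-D3(BJ)/def2-SVP in the gas phase raises the barrier, counted from the separated molecules, by 13.9 kcal/mol. Treat the low modes differently and you have a 20.9 kcal/mol barrier in free energy (low modes after Grimme, 1 atm) above the separated molecules at ωB97M-V/def2-TZVP//B3LYP-D3(BJ)/def2-SVP in the gas phase. Change the standard state and you read an 18.5 kcal/mol barrier in free energy (harmonic, 1 M) above the separated molecules at ωB97M-V/def2-TZVP//B3LYP-D3(BJ)/def2-SVP in the gas phase.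

What do other levels say on the same geometries? Side by side, with the saddle point and the minima on both sides kept as optimised at B3LYP-D3(BJ)/def2-SVP, the barrier in electronic energy above the separated molecules in the gas phase comes to 0.9 kcal/mol at B3LYP-D3(BJ)/def2-SVP, 7.7 kcal/mol at M06-2X/def2-TZVP, 3.9 kcal/mol at PBE0-D3(BJ)/def2-TZVP, 7.6 kcal/mol at ωB97X-D/def2-TZVP and 6.5 kcal/mol at ωB97M-V/def2-TZVP. Solvent models come at the end: going from the gas phase to the SMD (solvation model based on density) continuum model of toluene at B3LYP-D3(BJ)/def2-SVP, in electronic energy, moves the barrier, counted from the separated molecules, by 1.0 kcal/mol, which counts as about the same. For the polar medium, going from the gas phase to the SMD (solvation model based on density) continuum model of acetonitrile at B3LYP-D3(BJ)/def2-SVP, in electronic energy, raises the barrier, counted from the separated molecules, by 1.8 kcal/mol.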